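A: The bonds to name stand in this step: `Fc1c(F)c(F)c([C@@H:5]([CH:7]=[CH2:3])[O:8][C:2](C(F)(F)F)=[NH:6])c(F)c1F>>Fc1c(F)c(F)c(/[CH:5]=[CH:7]/[CH2:3][NH:6][C:2](C(F)(F)F)=[O:8])c(F)c1F`. N6-C3 forms and O8-C5 breaks. As drawn, from left to right, this step is a [3,3]-sigmatropic rearrangement of an allylic imidate to an amide (the Overman type).

B: What else changes in the drawing? C2 is bonded to O8, to N6 and to the trifluoromethyl group, and C5 carries the pentafluorophenyl ring.

A: C2-O8 rises to a double bond and N6-C2 drops to a single bond. C5-C7 rises to a double bond and C7-C3 drops to a single bond. At the saddle point the calculation finds the reacting atoms in a ring of six atoms, a chair.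

B: Then the open questions. How high does that saddle point stand above the reactant? And how far does the answer depend on what is counted: the kind of energy, the level, the medium?

A: Start with the convention. Unless something else is named, an energy here is an electronic energy at ωB97M-V/def2-TZVP on geometries from B3LYP-D3(BJ)/def2-SVP in the gas phase and a barrier is counted from the reactant at its lowest located minimum. On that footing the saddle point stands at a barrier of 34.7 kcal/mol in electronic energy above the reactant at its lowest located minimum at ωB97M-V/def2-TZVP//B3LYP-D3(BJ)/def2-SVP in the gas phase.

B: What is the next kind of energy?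

A: The calculation then has a barrier of 33.6 kcal/mol in electronic energy with zero-point energy above the reactant at its lowest located minimum at ωB97M-V/def2-TZVP//B3LYP-D3(BJ)/def2-SVP in the gas phase.

B: Enthalpy?

A: Next comes a barrier of 33.3 kcal/mol in enthalpy above the reactant at its lowest located minimum at ωB97M-V/def2-TZVP//B3LYP-D3(BJ)/def2-SVP in the gas phase.

B: And free energy?

A: There the saddle point stands at a barrier of 34.0 kcal/mol in free energy (harmonic, 1 atm) above the reactant at its lowest located minimum at ωB97M-V/def2-TZVP//B3LYP-D3(BJ)/def2-SVP in the gas phase.

B: What is the treatment of low modes after Grimme, and what does it do here?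

A: It places the entropy of each vibration between that of a harmonic oscillator and that of a free rotor, nearer the rotor the softer the vibration, while zero-point energy and enthalpy stay harmonic. With it the saddle point has a barrier of 34.0 kcal/mol in free energy (low modes after Grimme, 1 atm) above the reactant at its lowest located minimum at ωB97M-V/def2-TZVP//B3LYP-D3(BJ)/def2-SVP in the gas phase.

B: And the standard state?

A: The harmonic treatment comes to a barrier of 34.0 kcal/mol in free energy (harmonic, 1 M) above the reactant at its lowest located minimum at ωB97M-V/def2-TZVP//B3LYP-D3(BJ)/def2-SVP in the gas phase. The treatment after Grimme comes to a barrier of 34.0 kcal/mol in free energy (low modes after Grimme, 1 M) above the reactant at its lowest located minimum at ωB97M-V/def2-TZVP//B3LYP-D3(BJ)/def2-SVP in the gas phase.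

B: How do those moves read at the level of the geometries?

A: Going from electronic energy to electronic energy with zero-point energy at B3LYP-D3(BJ)/def2-SVP in the gas phase lowers the barrier, counted from the reactant at its lowest located minimum, by 1.1 kcal/mol. Then, going from electronic energy to enthalpy at B3LYP-D3(BJ)/def2-SVP in the gas phase lowers the barrier, counted from the reactant at its lowest located minimum, by 1.4 kcal/mol. For the free energy, going from electronic energy to free energy (harmonic, 1 atm) at B3LYP-D3(BJ)/def2-SVP in the gas phase moves the barrier, counted from the reactant at its lowest located minimum, by 0.7 kcal/mol: the two values count as about the same.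

B: Same geometries, other levels?

A: On the geometries optimised at B3LYP-D3(BJ)/def2-SVP, the saddle point's and those of the minima on both sides, the barrier in electronic energy above the reactant at its lowest located minimum in the gas phase comes to 27.8 kcal/mol at B3LYP-D3(BJ)/def2-SVP, 33.7 kcal/mol at ωB97X-D/6-311+G(d,p), 36.1 kcal/mol at ωB97X-D/def2-SVP and 34.7 kcal/mol at ωB97M-V/def2-TZVP.

B: And against the level of the geometries?

A: With B3LYP-D3(BJ)/def2-SVP as the reference, ωB97X-D/6-311+G(d,p)//B3LYP-D3(BJ)/def2-SVP gives a barrier, counted from the reactant at its lowest located minimum, that is 5.9 kcal/mol higher, in electronic energy in the gas phase. Then, with B3LYP-D3(BJ)/def2-SVP as the reference, ωB97X-D/def2-SVP//B3LYP-D3(BJ)/def2-SVP gives a barrier, counted from the reactant at its lowest located minimum, that is 8.3 kcal/mol higher, in electronic energy in the gas phase.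

B: What does a continuum solvent do to the saddle point?

A: At B3LYP-D3(BJ)/def2-SVP, in electronic energy, a conductor-like polarizable continuum model of acetonitrile in place of the gas phase lowers the barrier, counted from the reactant at its lowest located minimum, by 2.8 kcal/mol. With the second model, at B3LYP-D3(BJ)/def2-SVP, in electronic energy, the SMD (solvation model based on density) continuum model of acetonitrile in place of the gas phase lowers the barrier, counted from the reactant at its lowest located minimum, by 3.3 kcal/mol.

B: And the other solvent?

A: At B3LYP-D3(BJ)/def2-SVP, in electronic energy, a conductor-like polarizable continuum model of toluene in place of the gas phase lowers the barrier, counted from the reactant at its lowest located minimum, by 1.5 kcal/mol. With the second model, at B3LYP-D3(BJ)/def2-SVP, in electronic energy, the SMD (solvation model based on density) continuum model of toluene in place of the gas phase lowers the barrier, counted from the reactant at its lowest located minimum, by 1.7 kcal/mol.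

B: Where does the step lead?

A: The step has a reaction energy of -32.3 kcal/mol in electronic energy between the minima at the two ends of the path at B3LYP-D3(BJ)/def2-SVP in the gas phase. It also has a reaction energy of -28.0 kcal/mol in electronic energy between the minima at the two ends of the path at ωB97M-V/def2-TZVP//B3LYP-D3(BJ)/def2-SVP in the gas phase.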